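Two bonds have to be made in `CO/[CH:7]=[CH:9]/[CH:4]=[CH:5]/C.c1coc([CH:8]=[O:6])n1>>CO[C@H:7]1[CH:9]=[CH:4][C@@H:5](C)[O:6][C@H:8]1c1ncco1`: C7-C8 forms and C5-O6 forms. In the same step, C8-O6 drops to a single bond, C7-C9 and C4-C5 each drop to a single bond, and C9-C4 rises to a double bond. C7 carries the methoxy group and C5 the methyl group of the diene, while C8 is the aldehyde carbon on the oxazole ring. The atoms C7, C9, C4, C5, O6 and C8 end up in a ring of six atoms, with the double bond between C9 and C4. The step drawn here, read from left to right, is a hetero-Diels-Alder reaction of a diene with a heterodienophile.

How high is the saddle point between these structures, and what does that height depend on? From which starting point is it counted, and at which level of theory? For a first number, energies are given in electronic energy at ωB97M-V/def2-TZVP//B3LYP-D3(BJ)/def2-SVP in the gas phase and a barrier is counted from the separated molecules, unless something else is named. The endo transition state, in which the reacting atoms form a ring of six atoms, has a 21.2 kcal/mol barrier at ωB97M-V/def2-TZVP//B3LYP-D3(BJ)/def2-SVP in the gas phase, in electronic energy, above the separated molecules.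

The reactant end of the path is a minimum of its own, the complex of the two partners, and it offers a second starting point for the count. On this second count, the same saddle point has a 23.0 kcal/mol barrier at ωB97M-V/def2-TZVP//B3LYP-D3(BJ)/def2-SVP in the gas phase, in electronic energy, above the complex of the two partners. How far apart do the two zeros lie? Counted from the complex of the two partners the barrier in electronic energy at B3LYP-D3(BJ)/def2-SVP in the gas phase is 3.7 kcal/mol higher than counted from the separated molecules. The depth of the complex is no sharp number here: in a double-zeta basis close partners borrow each other's basis functions, and that lowers both the complex and the transition state by a few kcal/mol against the separated molecules.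

The next question concerns the level of theory. Here the structures stay as they are and the method for the energy changes. On the geometries optimised at B3LYP-D3(BJ)/def2-SVP, the saddle point's and those of the minima on both sides, the barrier in electronic energy above the separated molecules in the gas phase comes to 15.8 kcal/mol at B3LYP-D3(BJ)/def2-SVP, 18.2 kcal/mol at M06-2X/6-31G(d), 21.6 kcal/mol at M06-2X/def2-TZVP and 21.2 kcal/mol at ωB97M-V/def2-TZVP. Set against the starting level, going from B3LYP-D3(BJ)/def2-SVP to M06-2X/6-31G(d)//B3LYP-D3(BJ)/def2-SVP, in electronic energy in the gas phase, raises the barrier, counted from the separated molecules, by 2.4 kcal/mol. Beside it, going from B3LYP-D3(BJ)/def2-SVP to M06-2X/def2-TZVP//B3LYP-D3(BJ)/def2-SVP, in electronic energy in the gas phase, raises the barrier, counted from the separated molecules, by 5.8 kcal/mol.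

Where does the step lead once the ring has closed? The step shows a reaction energy of -14.7 kcal/mol at B3LYP-D3(BJ)/def2-SVP in the gas phase, in electronic energy, between the minima at the two ends of the path. The path ends with a reaction energy of -19.6 kcal/mol at ωB97M-V/def2-TZVP//B3LYP-D3(BJ)/def2-SVP in the gas phase, in electronic energy, between the minima at the two ends of the path.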